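In `CCC(=O)/[C:7]([CH:8]=[CH2:6])=[CH:5]/[C:1](C)=[C:4]=O>>CCC(=O)[C:7]1=[CH:8][CH2:6][C:4](=O)[C:1](C)=[CH:5]1` the bond to be made is C4-C6, and no pair of bonded atoms comes apart. The step drawn here, read from left to right, is a six-electron ring closure of a dienylketene to a cyclohexa-2,4-dienone. The reactant carries its ketene at one end of the chain: C4 is doubly bonded to the oxygen and to C1, and C1 bears a methyl group and is joined to C5. C5 bears one hydrogen and is doubly bonded to C7. C7 carries the propanoyl group and a vinyl unit, in which C8 bears one hydrogen and C6 is a methylene end. The chain runs from C4 through C1, C5, C7 and C8 to C6, and C4-C6 closes between its two ends. Each of C4-C1, C5-C7 and C8-C6 drops to a single bond, and each of C1-C5 and C7-C8 rises to a double bond. The product holds a new six-membered carbon ring, in which C4 is a ketone carbon and C6 a ring methylene. Both barriers are electronic energies in the gas phase, counted from the minimum at the reactant end of the path, on geometries from B3LYP-D3(BJ)/def2-SVP. +3.3 kcal/mol: by so much this step's barrier moves from B3LYP-D3(BJ)/def2-SVP, 5.5 kcal/mol, to ωB97M-V/def2-TZVP, 8.8 kcal/mol. Of its class 62 steps are computed alike: for them that move has a median of +3.7 kcal/mol, and eight of ten lie between +3.3 kcal/mol and +3.9 kcal/mol: this step lies at the lower edge of that span. Take the barrier at B3LYP-D3(BJ)/def2-SVP of a next step computed alike and add the median of its class; the barrier at ωB97M-V/def2-TZVP should lie within 0.4 kcal/mol of that: of the steps counted, eight of ten or more bear that out. Taken as it is, this step's barrier at B3LYP-D3(BJ)/def2-SVP misses the one at ωB97M-V/def2-TZVP by 3.3 kcal/mol; the sum with the median, 9.2 kcal/mol, is 0.4 kcal/mol off, within the allowance. This step does not belong to the 62 steps counted.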